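Given `COC(OC)c1cc[n:5][c:8]([N:6]=[N+:7]=[N-:9])c1>>COC(OC)c1cc[n:5]2[c:8](c1)[n:6][n:7][n:9]2`, the forecaster pictured the terminal azide nitrogen N9 swinging round to reach the ring nitrogen N5. As drawn, from left to right, this step is an azide-tetrazole ring closure. The drawing itself supplies the setting. A chain of three nitrogens, N6, N7 and N9, hangs from C8, and C8 is bonded directly to N5. The dimethoxymethyl group stands on another ring carbon and takes no part in the listed bond changes. In the product, a five-membered ring is fused to the six-membered ring. N5-N9 is the one bond that forms, and none is marked as breaking.

The forecaster reasoned that the main cost of the climb would be the bending of the azide at N7. It also thought that N6 would have to rotate so that N9 could reach N5. A second cost was expected at N5, which would have to give up its lone pair to the new bond. The forecaster judged that the dimethoxymethyl group would add only a small increase to the barrier. The forecaster concluded with one figure for that barrier, counted from the lowest azide conformer.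

The forecaster then turned to the shape of the crossing. N9 should still be well separated from N5 at the transition state, since the new bond would be weak there. The forecaster expected that distance to stay considerably beyond the final bond. It assumed that substantial bending of the azide would already be done by then, and it concluded that the transition state would be central.

Energies are given in free energy (low modes after Grimme, 1 M) at ωB97M-V/def2-TZVP//B3LYP-D3(BJ)/def2-SVP in the gas phase, unless something else is named, and a barrier is counted from the reactant at its lowest located minimum. The path runs in one stage. For the step as a whole, the calculation arrives at a reaction energy in free energy (low modes after Grimme, 1 M) between the separate, relaxed molecules of the two sides at ωB97M-V/def2-TZVP//B3LYP-D3(BJ)/def2-SVP in the gas phase that comes to -3.2 kcal/mol. The climb on the way comes out as a 20.1 kcal/mol barrier in free energy (low modes after Grimme, 1 M) above the reactant at its lowest located minimum at ωB97M-V/def2-TZVP//B3LYP-D3(BJ)/def2-SVP in the gas phase. The blind forecast of 22.0 kcal/mol for the barrier in free energy (low modes after Grimme, 1 M) above the reactant at its lowest located minimum at ωB97M-V/def2-TZVP//B3LYP-D3(BJ)/def2-SVP in the gas phase came out 1.9 kcal/mol too high, which counts as a hit.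

Now the distance across the closing ring. The optimised structure has N5-N9 measuring 1.99 Å at the transition state. The forecast of 2.00 Å for N5-N9 came out 0.01 Å too long, which counts as a hit. The finished ring has N5-N9 measuring 1.35 Å at the product end of the path.

The electronic side of the crossing comes next. Bond orders are Wiberg bond orders in the IAO basis and charges are IAO charges, at B3LYP-D3(BJ)/def2-SVP. The ring nitrogen carries -0.32 e on N5 at the reactant end of the path and -0.19 e on N5 at the transition state. The terminal nitrogen carries -0.14 e on N9 at the reactant end of the path and -0.07 e on N9 at the transition state. Three bonds describe the progress of the change, and the computed structure has N5-N9 with a bond order of 0.44, C8-N6 with a bond order of 1.18 and N7-N9 with a bond order of 2.09. N5-N9 has covered 36% of the way to its product bond order. The blind forecast that the transition state would be central does not hold: this is an early transition state.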